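Which bonds have to be made and broken to get from the left side to the right side of `C[C:7]#[N+:4][O-:5].C[CH:3]=[S:8]>>C[C:7]1=[N:4][O:5][C@@H:3](C)[S:8]1`, and what is each molecule in it?

As drawn, from left to right, this step is a 1,3-dipolar cycloaddition of a nitrile oxide to a thiocarbonyl group.

Two bonds have to be made: C7-S8 and O5-C3. On the left side, C7 and O5 belong to one molecule and C3 and S8 to the other, so each new bond joins the two molecules. No pair of bonded atoms comes apart completely. The molecule holding C7 is the nitrile oxide: C7 is triple-bonded to N4 and carries a methyl group, N4 has a formal positive charge, and O5 has a formal negative charge. The other molecule is the thiocarbonyl compound: C3 is double-bonded to S8 and carries a methyl group and a hydrogen. The right side is a single neutral molecule with a five-membered ring of two carbons, one nitrogen, one oxygen and one sulfur. C7-N4 is a double bond there, and S8-C3 drops to a single bond. The formal charges on N4 and O5 are gone. C3 is a stereocentre in the product, drawn as one configuration.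

Geometries, harmonic frequencies and energies are all computed at B3LYP-D3(BJ)/def2-SVP in the gas phase; throughout this class two molecules become one; each reaction energy is the difference between the separate, relaxed molecules of the two sides: what the product side has, less what the reactant side has; 298.15 K, every species an ideal gas at 1 atm. This step's reaction energy is -41.8 kcal/mol in electronic energy and -25.4 kcal/mol in free energy: a correction of +16.4 kcal/mol. By itself the entropy term is +14.0 kcal/mol: of two molecules' translation and rotation only one molecule's is left in the product; zero-point energy and thermal enthalpy make up the other +2.4 kcal/mol of the correction. Taking every class together, over 22,021 computed steps in which two molecules become one, none larger than 28 non-hydrogen atoms, the median correction is +18.1 kcal/mol, four in five from +16.1 kcal/mol to +19.7 kcal/mol; so a step of no known class is estimated by its electronic reaction energy plus 18.1 kcal/mol, with 2.0 kcal/mol as the margin. That count is mostly of cycloadditions, though, and a whole class of any kind can lie outside its margin, often at about 15 kcal/mol. +16.5 kcal/mol is the median correction of 71 counted steps of this one class; four in five of them lie from +15.3 kcal/mol to +18.0 kcal/mol; this step lies inside that range. On a further step of the class the estimate of the reaction energy in free energy is its electronic reaction energy plus 16.5 kcal/mol, give or take 1.5 kcal/mol, that range's farthest reach from its median; it is the correction's spread that the margin measures: how accurate the reaction energy is at this level is another matter. On this step the coarser rule gives -23.7 kcal/mol against -25.4 kcal/mol computed: 1.7 kcal/mol apart, inside the coarser rule's margin of 2.0 kcal/mol. With the class known, -41.8 kcal/mol plus 16.5 kcal/mol comes to -25.3 kcal/mol, which leaves 0.1 kcal/mol to the computed -25.4 kcal/mol, inside the class's margin of 1.5 kcal/mol; here the class's rule comes nearer.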